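`CO[c:8]1[cH:7][cH:9]o[cH:4]1.FC[CH:3]=[O:6]`

Two bonds have to be made here, C4-C3 and C9-O6, in `CO[c:8]1[cH:7][cH:9]o[cH:4]1.FC[CH:3]=[O:6]>>CO[C:8]1=[CH:7][C@@H:9]2O[C@H:4]1[C@H:3](CF)[O:6]2`. As drawn, no pair of bonded atoms comes apart. C3-O6 drops to a single bond. C4-C8 drops to a single bond, and C7-C9 drops to a single bond, while C8-C7 rises to a double bond. In the ring of the first partner, C8 carries the methoxy group, C4 and C9 are the two carbons bonded to the ring oxygen, and C7 lies between C8 and C9. In the second partner, C3 is the aldehyde carbon and carries the fluoromethyl group. As drawn, from left to right, this step is a hetero-Diels-Alder reaction of a diene with a heterodienophile.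

The saddle point is endo, and at it the reacting atoms form a ring of six atoms. The saddle point and the minima on both sides were optimised at B3LYP-D3(BJ)/def2-SVP, and every other level named here is a single point on those geometries. What does a chemist planning this step need to ask? How high is the barrier at each level? Does the reaction energy keep one sign from level to level? How large is each shift against the geometry's own level?

Here the level is B3LYP-D3(BJ)/def2-SVP in the gas phase, energies are told in electronic energy and a barrier is measured from the separated molecules, save where something else is named. The geometry's own level carries a barrier of 12.6 kcal/mol in electronic energy above the separated molecules at B3LYP-D3(BJ)/def2-SVP in the gas phase. Two single points come next. One brings a barrier of 17.9 kcal/mol in electronic energy above the separated molecules at B3LYP/6-31G(d)//B3LYP-D3(BJ)/def2-SVP in the gas phase. The other carries a barrier of 17.4 kcal/mol in electronic energy above the separated molecules at B3LYP-D3(BJ)/def2-TZVP//B3LYP-D3(BJ)/def2-SVP in the gas phase. The remaining three levels share one functional and go basis set by basis set. The opening one of these brings a barrier of 14.2 kcal/mol in electronic energy above the separated molecules at ωB97X-D/def2-SVP//B3LYP-D3(BJ)/def2-SVP in the gas phase. Its neighbour carries a barrier of 16.5 kcal/mol in electronic energy above the separated molecules at ωB97X-D/6-311+G(d,p)//B3LYP-D3(BJ)/def2-SVP in the gas phase. The closing one brings a barrier of 18.5 kcal/mol in electronic energy above the separated molecules at ωB97X-D/def2-TZVP//B3LYP-D3(BJ)/def2-SVP in the gas phase.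

Now the two ends of the step, with the product `COC1=C[C@H]2O[C@@H](CF)[C@@H]1O2` set against the starting materials. The geometry's own level has a reaction energy that comes to -3.1 kcal/mol in electronic energy between the separate, relaxed molecules of the two sides at B3LYP-D3(BJ)/def2-SVP in the gas phase. The two single points that came next for the barrier have a reaction energy that comes to 1.3 kcal/mol in electronic energy between the separate, relaxed molecules of the two sides at B3LYP/6-31G(d)//B3LYP-D3(BJ)/def2-SVP in the gas phase and a reaction energy that comes to 1.7 kcal/mol in electronic energy between the separate, relaxed molecules of the two sides at B3LYP-D3(BJ)/def2-TZVP//B3LYP-D3(BJ)/def2-SVP in the gas phase. The trio opens with a reaction energy that comes to -7.4 kcal/mol in electronic energy between the separate, relaxed molecules of the two sides at ωB97X-D/def2-SVP//B3LYP-D3(BJ)/def2-SVP in the gas phase. Its neighbour has a reaction energy that comes to -4.6 kcal/mol in electronic energy between the separate, relaxed molecules of the two sides at ωB97X-D/6-311+G(d,p)//B3LYP-D3(BJ)/def2-SVP in the gas phase. The closing one has a reaction energy that comes to -3.1 kcal/mol in electronic energy between the separate, relaxed molecules of the two sides at ωB97X-D/def2-TZVP//B3LYP-D3(BJ)/def2-SVP in the gas phase.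

Now each single point against the geometry's own level, in the same order. At the head of the list, in electronic energy in the gas phase, the change from B3LYP-D3(BJ)/def2-SVP to B3LYP/6-31G(d)//B3LYP-D3(BJ)/def2-SVP raises the barrier, counted from the separated molecules, by 5.3 kcal/mol. Next, in electronic energy in the gas phase, the change from B3LYP-D3(BJ)/def2-SVP to B3LYP-D3(BJ)/def2-TZVP//B3LYP-D3(BJ)/def2-SVP raises the barrier, counted from the separated molecules, by 4.8 kcal/mol. Turning to the trio, in electronic energy in the gas phase, the change from B3LYP-D3(BJ)/def2-SVP to ωB97X-D/def2-SVP//B3LYP-D3(BJ)/def2-SVP raises the barrier, counted from the separated molecules, by 1.6 kcal/mol. For its neighbour, in electronic energy in the gas phase, the change from B3LYP-D3(BJ)/def2-SVP to ωB97X-D/6-311+G(d,p)//B3LYP-D3(BJ)/def2-SVP raises the barrier, counted from the separated molecules, by 3.9 kcal/mol. Closing the list, in electronic energy in the gas phase, the change from B3LYP-D3(BJ)/def2-SVP to ωB97X-D/def2-TZVP//B3LYP-D3(BJ)/def2-SVP raises the barrier, counted from the separated molecules, by 5.9 kcal/mol.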